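`C[C:5](=[CH:3][C:2](C)(C)[CH3:4])[CH3:6]`

Let us draw the ring in which everything happens. Going round it, we have C2, C3, C5, C6, H6 and C4: six reacting atoms, and they form the ring at the transition state. The reactant is `CC(C)=CC(C)(C)C`, and with the labels written in it is `C[C:5](=[CH:3][C:2](C)(C)[CH3:4])[CH3:6]`. C2 is the quaternary carbon, C4 is one of its methyl groups, C3 and C5 carry the double bond, and C6 is a methyl group on C5 that holds H6.

Now we read the changes off the drawing. C2-C4 breaks, so the methyl group leaves the quaternary carbon. C6-H6 breaks as well, and C4-H6 forms, which turns the departing methyl group into methane, `C`. What stays is the skeleton from C2 to C6. C5-C3 drops to a single bond, C6-C5 rises to a double bond, and C2-C3 rises to a double bond. The carbon product is `C=C(C)C=C(C)C`.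

That leaves us with questions for the board. Where along the path does the transition state lie? Do the three sigma bonds change as one, or is one of them further along at the top? How high is the climb?

We need two conventions in place. On energies, what follows is electronic energy at B3LYP-D3(BJ)/def2-SVP in the gas phase wherever nothing else is named, with each barrier counted from the minimum at the reactant end of the path. On bonding, by bond order is meant the Wiberg bond order in the IAO basis.

We start near the reactant end and look at two things: the distance from C2 to its methyl carbon, and the gap between that carbon and H6. In the calculation, 24% into the stretch of the path in which the bonds change, the electronic energy at B3LYP-D3(BJ)/def2-SVP in the gas phase stands at 53.0 kcal/mol above the minimum at the reactant end of the path; C4-H6 is 1.94 Å long (bond order 0.04), C6-H6 is 1.09 Å long (0.90), C2-C4 is 2.17 Å long (0.80).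

Next we ask where the top is. On this path the transition state lies at 65% of the stretch of the path in which the bonds change. As for its character, judged by how far the bond changes have come, the transition state is central. The atoms to watch at that place are H6 and its two carbon neighbours, so we take the point itself: 65% into the stretch of the path in which the bonds change, the electronic energy at B3LYP-D3(BJ)/def2-SVP in the gas phase stands at 74.8 kcal/mol above the minimum at the reactant end of the path; C4-H6 is 1.51 Å long (bond order 0.38), C6-H6 is 1.29 Å long (0.56), C2-C4 is 2.45 Å long (0.36).

How do the three bonds compare there? For the hydrogen transfer, C6-H6 and C4-H6 are about equally far along at the transition state. For the carbon-carbon bond against the new bond to hydrogen, C2-C4 is further along than C4-H6 at the transition state. Against the old bond to hydrogen, C2-C4 is further along than C6-H6 at the transition state. And for the profile as a whole, the path has a single stage.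

Now the height. The path's own top corresponds to a barrier in electronic energy above the minimum at the reactant end of the path at B3LYP-D3(BJ)/def2-SVP in the gas phase that comes to 74.8 kcal/mol. A single point on the same geometries yields a barrier in electronic energy above the minimum at the reactant end of the path at ωB97M-V/def2-TZVP//B3LYP-D3(BJ)/def2-SVP in the gas phase that comes to 83.6 kcal/mol.

What remains is the product end, where we look at how the methane stands relative to C2 and C6. Computed there, 96% into the stretch of the path in which the bonds change, the electronic energy at B3LYP-D3(BJ)/def2-SVP in the gas phase stands at 47.3 kcal/mol above the minimum at the reactant end of the path; C4-H6 is 1.09 Å long (bond order 0.90), C6-H6 is 1.82 Å long (0.06), C2-C4 is 2.59 Å long (0.04).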